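Start with what is drawn. The reaction is `CC[N+:3](=[CH2:6])[O-:5].O=C[CH:4]=[CH2:1]>>CC[N:3]1[CH2:6][C@@H:4](C=O)[CH2:1][O:5]1`. On the left, N3 carries an ethyl group and the oxygen O5, and it is double-bonded to C6, a methylene carbon with no other substituent. N3 bears a formal plus charge and O5 a formal minus charge. In the other partner, C4 bears the formyl group and is double-bonded to C1, a methylene end.

The step drawn here, read from left to right, is a 1,3-dipolar cycloaddition of a nitrone to an alkene.

On the right, C6-C4 and O5-C1 are new bonds, while C6-N3 and C4-C1 each drop to a single bond. The product ring has five members, N3, C6, C4, C1 and O5, and the formyl group sits on C4, next to C6. The formal charges on N3 and O5 are gone. The saddle point in question is exo, with the formyl group s-trans to the reacting C4-C1 double bond.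

What should this step cost? The forecaster thought the approach should meet little resistance, with no substituent on C6 and only an ethyl group on N3. The forecaster reasoned that two pi bonds would become two sigma bonds, one of them a strong carbon-carbon bond. That exchange should release energy, and the lost conjugation of the formyl group should pay some of it back.

For the numbers, unless something else is named, barriers are counted from the separated molecules and given in electronic energy, in the gas phase, at ωB97M-V/def2-TZVP//B3LYP-D3(BJ)/def2-SVP. The calculation gives a barrier of 7.7 kcal/mol in electronic energy above the separated molecules at ωB97M-V/def2-TZVP//B3LYP-D3(BJ)/def2-SVP in the gas phase. The blind forecast of 12.0 kcal/mol for the barrier in electronic energy above the separated molecules at ωB97M-V/def2-TZVP//B3LYP-D3(BJ)/def2-SVP in the gas phase came out 4.3 kcal/mol too high.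

Zero-point energy is the vibrational energy that a molecule keeps even in its lowest state. With that term included, the step has a barrier of 9.4 kcal/mol in electronic energy with zero-point energy above the separated molecules at ωB97M-V/def2-TZVP//B3LYP-D3(BJ)/def2-SVP in the gas phase. Enthalpy is the next kind of energy, and here the step shows a barrier of 8.6 kcal/mol in enthalpy above the separated molecules at ωB97M-V/def2-TZVP//B3LYP-D3(BJ)/def2-SVP in the gas phase. Free energy follows, with a barrier of 21.9 kcal/mol in free energy (harmonic, 1 atm) above the separated molecules at ωB97M-V/def2-TZVP//B3LYP-D3(BJ)/def2-SVP in the gas phase.

The low modes come next, and the treatment after Grimme gives a barrier of 22.3 kcal/mol in free energy (low modes after Grimme, 1 atm) above the separated molecules at ωB97M-V/def2-TZVP//B3LYP-D3(BJ)/def2-SVP in the gas phase. The standard state is the last choice. Keeping those low modes, the change of standard state leaves a barrier of 20.4 kcal/mol in free energy (low modes after Grimme, 1 M) above the separated molecules at ωB97M-V/def2-TZVP//B3LYP-D3(BJ)/def2-SVP in the gas phase. The harmonic treatment at that same standard state has a barrier of 20.0 kcal/mol in free energy (harmonic, 1 M) above the separated molecules at ωB97M-V/def2-TZVP//B3LYP-D3(BJ)/def2-SVP in the gas phase.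

Now to the product side. The step has a -31.2 kcal/mol reaction energy in electronic energy between the separate, relaxed molecules of the two sides at ωB97M-V/def2-TZVP//B3LYP-D3(BJ)/def2-SVP in the gas phase. The blind forecast of -39.0 kcal/mol for the reaction energy in electronic energy between the separate, relaxed molecules of the two sides at ωB97M-V/def2-TZVP//B3LYP-D3(BJ)/def2-SVP in the gas phase came out 7.8 kcal/mol too low. The path has a -26.0 kcal/mol reaction energy in electronic energy between the minima at the two ends of the path at ωB97M-V/def2-TZVP//B3LYP-D3(BJ)/def2-SVP in the gas phase. The same path also has a -19.8 kcal/mol reaction energy in electronic energy between the minima at the two ends of the path at B3LYP-D3(BJ)/def2-SVP in the gas phase.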